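`C[Si](C)(C)C[C:8]1=[CH:9][O:2][C:5]1(C)C`

Two methyl groups sit on C5, the ring carbon bonded to O2 and to C8. Next to C5, C8 carries a trimethylsilylmethyl group, which places the silicon atom one methylene away from the ring. C9 bears a single hydrogen and links O2 to C8, and the ring's one double bond joins C8 and C9. The starting molecule, `C[C:5]1(C)[O:2][CH:9]=[C:8]1C[Si](C)(C)C`, is a four-membered ring of one oxygen and three carbons. C5 and C8 bear no hydrogen. O2 has two neighbours, C5 and C9, and C5 has four: O2, C8 and the two methyl carbons.

The reaction as drawn is `C[Si](C)(C)C[C:8]1=[CH:9][O:2][C:5]1(C)C>>C[Si](C)(C)C[C:8](=[C:5](C)C)[CH:9]=[O:2]`. The step drawn here, read from left to right, is a four-electron ring opening of a 2H-oxete. The labels tell which bonds change between the two drawings. O2-C5 breaks. No ring remains in the right-hand structure, `C[C:5](C)=[C:8]([CH:9]=[O:2])C[Si](C)(C)C`. O2-C9 rises to a double bond, and C9 stands there as a carbonyl carbon with its hydrogen. C8-C5 rises to a double bond, and that double bond has the two methyl groups at its C5 end. C9-C8 drops to a single bond. The trimethylsilylmethyl group stays on C8 in both drawings, and the two methyl groups stay on C5. The silicon atom keeps its three methyl groups and its methylene link as drawn.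

What the drawings leave open is the energy and the timing of these changes along the path, and those come from the calculation. The bond orders are of Wiberg's kind, in the IAO basis. What follows is electronic energy at B3LYP-D3(BJ)/def2-SVP in the gas phase wherever nothing else is named, with each barrier counted from the minimum at the reactant end of the path. The path has a single stage. The bond to look at is O2-C5, drawn as breaking: the point at 2% of the stretch of the path in which the bonds change has an electronic energy at B3LYP-D3(BJ)/def2-SVP in the gas phase of 11.2 kcal/mol above the minimum at the reactant end of the path, with 1.62 Å for O2-C5 (bond order 0.83). The same two atoms, O2 and C5, come up again at the next point: the point at 51% of that stretch has an energy of 25.8 kcal/mol, with 2.04 Å for O2-C5 (bond order 0.47). The path goes on beyond the point at 51% of that stretch: the energy there is still 49.6 kcal/mol above the minimum at the product end of the path. The step has a reaction energy of -23.8 kcal/mol at B3LYP-D3(BJ)/def2-SVP in the gas phase, in electronic energy, between the minima at the two ends of the path.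

Where does the transition state lie? The transition state comes at 53% of the stretch of the path in which the bonds change. How far has O2-C5 changed at the transition state? At the transition state the breaking bond stands at 54% of its change in bond order; under 40% counts as early and over 60% as late, so it is central; the per cent of the stretch measures something else, the place on the way. At which place on the stretch does O2-C5 reach half of its change? O2-C5 reaches half of its change at 50% of the stretch of the path in which the bonds change. How high is the barrier? The calculation gives a barrier of 25.8 kcal/mol at B3LYP-D3(BJ)/def2-SVP in the gas phase, in electronic energy, above the minimum at the reactant end of the path. Beside it stands a barrier of 29.6 kcal/mol at ωB97M-V/def2-TZVP//B3LYP-D3(BJ)/def2-SVP in the gas phase, in electronic energy, above the minimum at the reactant end of the path.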